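`C[C@H:8]([CH:9]=[CH2:5])[O:1][C:3]#[N:6]`

Let us start with the ring in which the bonds change: O1, C3, N6, C5, C9 and C8, six reacting atoms that close into a ring at the saddle point. The starting material is `C=C[C@@H](C)OC#N`, with labels `C[C@H:8]([CH:9]=[CH2:5])[O:1][C:3]#[N:6]`. O1 sits on the carbon C8, which also carries a methyl group and the vinyl unit C9 and C5. On the other side O1 holds the cyano carbon C3, and C3 ends in N6.

We read the product, `C/[CH:8]=[CH:9]/[CH2:5][N:6]=[C:3]=[O:1]`, against that. N6-C5 forms. O1-C8 breaks. Around these two, the multiple bonds shift by one place: C8-C9 rises to a double bond, C9-C5 drops to a single bond, C3-O1 rises to a double bond, and the triple bond N6-C3 drops to a double bond. The nitrogen end has swung round to the terminal methylene carbon, and the oxygen has let go of the carbon it started on.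

What we want to know is how high the saddle point of this step lies, and how the answer depends on the level that is asked. A word on conventions, then: the level is B3LYP-D3(BJ)/def2-SVP in the gas phase and the energies are given in electronic energy, unless something else is named; a barrier is counted from the reactant at its lowest located minimum. All structures of this step come from that optimisation, and the other levels are single points on them.

At the geometry's own level we find a barrier in electronic energy above the reactant at its lowest located minimum at B3LYP-D3(BJ)/def2-SVP in the gas phase that comes to 13.1 kcal/mol. Across the step, the same calculation returns a reaction energy of -29.7 kcal/mol in electronic energy between the separate, relaxed molecules of the two sides at B3LYP-D3(BJ)/def2-SVP in the gas phase.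

What remains when the dispersion term is left out? We then have a barrier in electronic energy above the reactant at its lowest located minimum at B3LYP/def2-SVP//B3LYP-D3(BJ)/def2-SVP in the gas phase that comes to 14.7 kcal/mol. Said as a difference, at B3LYP-D3(BJ)/def2-SVP, in electronic energy, the D3(BJ) dispersion term lowers the barrier, counted from the reactant at its lowest located minimum, by 1.6 kcal/mol.

Now we put the term back and exchange the basis set. That single point yields a barrier in electronic energy above the reactant at its lowest located minimum at B3LYP-D3(BJ)/6-31G(d)//B3LYP-D3(BJ)/def2-SVP in the gas phase that comes to 12.1 kcal/mol. Against our starting level, in electronic energy in the gas phase, the change from B3LYP-D3(BJ)/def2-SVP to B3LYP-D3(BJ)/6-31G(d)//B3LYP-D3(BJ)/def2-SVP moves the barrier, counted from the reactant at its lowest located minimum, by 1.0 kcal/mol, which counts as about the same.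

Next we return to the original basis set and take another functional, which leaves us with a barrier in electronic energy above the reactant at its lowest located minimum at PBE0-D3(BJ)/def2-SVP//B3LYP-D3(BJ)/def2-SVP in the gas phase that comes to 16.0 kcal/mol. Here in electronic energy in the gas phase, the change from B3LYP-D3(BJ)/def2-SVP to PBE0-D3(BJ)/def2-SVP//B3LYP-D3(BJ)/def2-SVP raises the barrier, counted from the reactant at its lowest located minimum, by 3.0 kcal/mol.

One level is left on the board, and it differs in both respects; for it the computed value is a barrier in electronic energy above the reactant at its lowest located minimum at ωB97M-V/def2-TZVP//B3LYP-D3(BJ)/def2-SVP in the gas phase that comes to 17.8 kcal/mol. Measured from where we began, in electronic energy in the gas phase, the change from B3LYP-D3(BJ)/def2-SVP to ωB97M-V/def2-TZVP//B3LYP-D3(BJ)/def2-SVP raises the barrier, counted from the reactant at its lowest located minimum, by 4.7 kcal/mol.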